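The forecaster had the structures, the bonds that change, the level and the medium before it, and no number from the calculation. The reaction as drawn is `[CH:8]#[N+:5][NH-:6].COc1ccc(C[C:9]#[CH:7])cc1>>COc1ccc(C[c:9]2[cH:8][n:5][nH:6][cH:7]2)cc1`.

As drawn, from left to right, this step is a 1,3-dipolar cycloaddition of a nitrile imine to an alkyne.

Partner A is `[CH:8]#[N+:5][NH-:6]`, which bears N5, N6 and C8, and partner B is `[CH:7]#[C:9]Cc1ccc(OC)cc1`, which bears C7 and C9. Two bonds form, C8-C9 and N6-C7, and the product holds a five-membered ring of C7, C8, C9, N5 and N6. C9 carries the methylene that links it to the methoxyphenyl group, and C7 is the terminal carbon of the triple bond.

What barrier should this pairing of atoms have? The forecaster reasoned that the distortion of the two partners and the overlap of their frontier orbitals would set the height. It judged that C8 meeting C9 would be the less natural orbital match. It argued that the new carbon-carbon bond would also sit at the carbon bearing the benzylic group. The forecaster expected a barrier above that of the other pairing.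

What should the forming bonds measure at the transition state? The forecaster expected C8-C9 to be shorter than N6-C7, because it reasoned that the carbon-carbon contact would be the stronger. Both should stay distant from their final lengths.

And the look of the transition state? The forecaster concluded that it would be early. It reasoned that the strong driving force of the ring would come only after the saddle point, and that the two bonds would still be weak there.

Now the height of the barrier. Here the level is ωB97M-V/def2-TZVP//B3LYP-D3(BJ)/def2-SVP in the gas phase, energies are told in electronic energy and a barrier is measured from the complex of the two partners, save where something else is named. On the frontier orbitals of the partners, the gap from the HOMO of partner B to the LUMO of partner A at B3LYP-D3(BJ)/def2-SVP, 5.3 eV, is smaller than the gap from the HOMO of partner A to the LUMO of partner B at B3LYP-D3(BJ)/def2-SVP, 6.2 eV. Turning to distortion, the electronic distortion energy of partner B at B3LYP-D3(BJ)/def2-SVP in the gas phase, 6.3 kcal/mol, is smaller than that of partner A, 11.0 kcal/mol. The 11.0 kcal/mol of electronic energy to distort partner A, the 6.3 kcal/mol of electronic energy to distort partner B and the electronic interaction energy of -10.6 kcal/mol between them add up to the barrier of 6.7 kcal/mol in electronic energy above the separated molecules at B3LYP-D3(BJ)/def2-SVP in the gas phase. The calculation gives a 15.9 kcal/mol barrier at ωB97M-V/def2-TZVP//B3LYP-D3(BJ)/def2-SVP in the gas phase, in electronic energy, above the complex of the two partners. The blind forecast of 18.5 kcal/mol for the barrier in electronic energy above the complex of the two partners at ωB97M-V/def2-TZVP//B3LYP-D3(BJ)/def2-SVP in the gas phase lies 2.6 kcal/mol over the calculated value.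

How long are the forming bonds at the transition state? The optimised structure has C8-C9 measuring 2.31 Å at the transition state. The forecast of 2.22 Å for C8-C9 is 0.09 Å shorter than the calculated value and counts as a hit. The other new bond shows N6-C7 measuring 2.42 Å. The forecast of 2.36 Å for N6-C7 is 0.06 Å shorter than the calculated value and counts as a hit. The finished ring has C8-C9 measuring 1.42 Å at the product end of the path and N6-C7 measuring 1.36 Å.

How far has the step come at that point? The bond orders are of Wiberg's kind, in the IAO basis and the charges are IAO charges, at B3LYP-D3(BJ)/def2-SVP. The structure there shows C8-C9 with a bond order of 0.23 at the transition state and N6-C7 with a bond order of 0.21. The bonds already in place carry N5-N6 with a bond order of 1.48, C8-N5 with a bond order of 2.15 and C9-C7 with a bond order of 2.63. As for charge, partner A has given up 0.04 e of charge at the transition state, and partner B has taken up 0.04 e of charge at the transition state. The path has a single stage. On average the two forming bonds stand at 17% of their change in bond order at the transition state. The blind forecast that the transition state would be early holds: the transition state is early.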